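Let me begin with what the forecaster could see, and what not. It saw the reactant `[N:3]#[C:9]C(N)C[CH:5](O)[OH:1]` and the product `[H]/N=C/C(N)CC(=O)O`, it was told which bonds change, and it knew at which level and in which medium the answer was wanted. It saw no energy, no length and no bond order.

Look at the drawing yourself. C5 carries two hydroxyl groups and the hydrogen H5. One of these hydroxyl groups is O1 with its hydrogen H1. Two carbons further along the chain sits the cyano group, C9 and N3. In the product the former H5 stands on C9 and the former H1 on N3. That means C5-H5 breaks and O1-H1 breaks, while C9-H5 forms and N3-H1 forms. C5-O1 rises to a double bond, and C9-N3 drops to a double bond. How many atoms take part? Six of them: C5, H5, C9, N3, H1 and O1, and they close a ring of six at the transition state.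

What did the forecaster make of this? The forecaster pictured both hydrogens in flight within one cyclic arrangement, H5 as a hydride-like particle and H1 as a proton. It reasoned that the climb would be demanding because the triple bond is strong and the hydride must leave a saturated carbon. It thought that the remaining hydroxyl group on C5 would ease the departure of H5, and it thought that the accompanying proton transfer would help as well. The forecaster expected the hydride to be roughly midway, so that C9-H5 would still be stretched beyond its final length. The proton was expected to trail a little, because the oxygen should keep H1 until the nitrogen has become basic enough. The saddle point should then sit in the middle of the path, in the forecaster's view, because the step should release some energy overall.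

Now to the optimised saddle point, and the hydride comes up as our opening question. Where is H5? The geometry shows C5-H5 measuring 1.66 Å at the transition state and C9-H5 measuring 1.25 Å. For the new bond to carbon, the forecast of 1.42 Å for C9-H5 was 0.17 Å too long. For reference, the finished bond is C9-H5 measuring 1.11 Å at the product end of the path.

And the proton? It started with O1-H1 measuring 0.97 Å at the reactant end of the path. At the top of the path you find O1-H1 measuring 1.15 Å at the transition state and N3-H1 measuring 1.41 Å. The forecast of 1.12 Å for O1-H1 was 0.03 Å too short, which counts as a hit.

Lengths are one way to ask how far a bond has come; bond orders are another. A word on definitions: the charges are IAO charges and the bond orders are of Wiberg's kind, in the IAO basis, at B3LYP-D3(BJ)/def2-SVP. On the hydride side, C5-H5 stands at 72% of its change in bond order at the transition state, and C9-H5 stands at 66% of its change in bond order. On the proton side, O1-H1 stands at 39% of its change in bond order, and N3-H1 stands at 36% of its change in bond order. Averaged over the set, the four forming and breaking bonds have made 53% of their change in bond order on average. Where on the path does that put the saddle point? The blind forecast that the transition state would be central holds: the saddle point is central.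

That leaves the height of the climb. You need the convention before any energy: what follows is electronic energy at ωB97M-V/def2-TZVP on geometries from B3LYP-D3(BJ)/def2-SVP in the gas phase wherever nothing else is named, with each barrier counted from the minimum at the reactant end of the path. How does the value depend on the functional? With the cheapest of the three, the molecule faces a barrier in electronic energy above the minimum at the reactant end of the path at B3LYP-D3(BJ)/def2-SVP in the gas phase that comes to 58.1 kcal/mol. A second functional returns a barrier in electronic energy above the minimum at the reactant end of the path at M06-2X/def2-TZVP//B3LYP-D3(BJ)/def2-SVP in the gas phase that comes to 68.6 kcal/mol. The reference calculation yields a barrier in electronic energy above the minimum at the reactant end of the path at ωB97M-V/def2-TZVP//B3LYP-D3(BJ)/def2-SVP in the gas phase that comes to 66.4 kcal/mol. Set against that value, the blind forecast of 38.0 kcal/mol for the barrier in electronic energy above the minimum at the reactant end of the path at ωB97M-V/def2-TZVP//B3LYP-D3(BJ)/def2-SVP in the gas phase was 28.4 kcal/mol too low.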